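In the reaction `F[C:8]([CH:2]=[CH2:6])=[CH2:9].O=[N+]([O-])/[CH:4]=[CH:1]/C(F)(F)F>>O=[N+]([O-])[C@@H:4]1[CH2:9][C:8](F)=[CH:2][CH2:6][C@H:1]1C(F)(F)F`, a fluorine sits on C8, right beside the reacting methylene end C9, and the other reacting end, C6, is joined to C8 through C2. On the other partner, C4 carries a nitro group and C1 carries a trifluoromethyl group. As drawn, from left to right, this step is a Diels-Alder reaction. The bonds C6-C1 and C9-C4 form, which closes a six-membered ring. C2-C8 rises to a double bond; C6-C2 drops to a single bond, C8-C9 drops to a single bond and C1-C4 drops to a single bond.

The forecaster reasoned that the nitro and trifluoromethyl groups would make the alkene very electron-poor. A small frontier orbital gap should then bring the barrier below that of an unactivated diene and alkene. Substituents on both alkene carbons would have to be brought close to the diene termini, and the fluorine on C8 should add a slight cost in reaching the cisoid shape. The forecaster reasoned that trading two pi bonds for two sigma bonds in a six-membered ring would release energy. Two substituents on adjacent ring carbons and the lost conjugation of the nitro group should trim that gain somewhat.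

The setting, unless another is named: electronic energy, ωB97M-V/def2-TZVP//B3LYP-D3(BJ)/def2-SVP, the gas phase, with a barrier measured from the separated molecules. The climb comes out as a 13.9 kcal/mol barrier above the separated molecules, in electronic energy at ωB97M-V/def2-TZVP//B3LYP-D3(BJ)/def2-SVP in the gas phase. The blind forecast of 16.0 kcal/mol for the barrier in electronic energy above the separated molecules at ωB97M-V/def2-TZVP//B3LYP-D3(BJ)/def2-SVP in the gas phase proved 2.1 kcal/mol too high. The two partners can also start from their complex, and from that minimum the calculation finds a 16.0 kcal/mol barrier above the complex of the two partners, in electronic energy at ωB97M-V/def2-TZVP//B3LYP-D3(BJ)/def2-SVP in the gas phase. Counted from the complex of the two partners the barrier in electronic energy at B3LYP-D3(BJ)/def2-SVP in the gas phase is 4.2 kcal/mol higher than counted from the separated molecules. Keep basis-set superposition in mind: with a double-zeta basis, partners that sit close use each other's basis functions, so the complex and the saddle point both come out a few kcal/mol too low relative to the separated molecules. The next question concerns the method applied to fixed structures. With the saddle point and the minima on both sides kept as optimised at B3LYP-D3(BJ)/def2-SVP, the barrier in electronic energy above the separated molecules in the gas phase comes to 6.4 kcal/mol at B3LYP-D3(BJ)/def2-SVP, 11.7 kcal/mol at B3LYP-D3(BJ)/def2-TZVP, 12.7 kcal/mol at M06-2X/def2-TZVP, 10.5 kcal/mol at ωB97X-D/def2-SVP and 13.9 kcal/mol at ωB97M-V/def2-TZVP. As a shift, set against B3LYP-D3(BJ)/def2-SVP, B3LYP-D3(BJ)/def2-TZVP//B3LYP-D3(BJ)/def2-SVP raises the barrier, counted from the separated molecules, by 5.3 kcal/mol; both barriers are in electronic energy in the gas phase. In the same way, set against B3LYP-D3(BJ)/def2-SVP, M06-2X/def2-TZVP//B3LYP-D3(BJ)/def2-SVP raises the barrier, counted from the separated molecules, by 6.3 kcal/mol; both barriers are in electronic energy in the gas phase. Likewise, set against B3LYP-D3(BJ)/def2-SVP, ωB97X-D/def2-SVP//B3LYP-D3(BJ)/def2-SVP raises the barrier, counted from the separated molecules, by 4.1 kcal/mol; both barriers are in electronic energy in the gas phase.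

The step ends with a reaction energy of -51.7 kcal/mol between the minima at the two ends of the path, in electronic energy at ωB97M-V/def2-TZVP//B3LYP-D3(BJ)/def2-SVP in the gas phase. The two minima also carry a reaction energy of -50.1 kcal/mol between the minima at the two ends of the path, in electronic energy at B3LYP-D3(BJ)/def2-SVP in the gas phase. The separate molecules show a reaction energy of -53.7 kcal/mol between the separate, relaxed molecules of the two sides, in electronic energy at ωB97M-V/def2-TZVP//B3LYP-D3(BJ)/def2-SVP in the gas phase. The blind forecast of -37.0 kcal/mol for the reaction energy in electronic energy between the separate, relaxed molecules of the two sides at ωB97M-V/def2-TZVP//B3LYP-D3(BJ)/def2-SVP in the gas phase proved 16.7 kcal/mol too high.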